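Bonds to make and break, read off `C=[CH:4][CH2:1][NH:5]/[C:2](N)=[CH:6]/N>>C=[CH:4][C@@H:6](N)/[C:2](N)=[NH+:5]\[CH2-:1]`: C6-C4 forms, C1-C4 breaks. What changes in this step is this: a carbon-carbon bond forms, a carbon-carbon bond breaks, a carbon-nitrogen single bond becomes a double bond and a carbon-carbon double bond becomes a single bond; the class of this step holds steps that start from one molecule, taken from a public data set and computed anew, that share one pattern of such changes with it. Of a structure only the changing bonds, and which of them have an atom in common, decide on membership; 9 non-hydrogen atoms is the largest member's size.

The reactant is one neutral open-chain molecule of eight non-hydrogen atoms, with no ring. Reading along it from the terminal methylene end: a vinyl group, whose inner carbon is C4; then C1, a methylene carbon; then N5, a secondary amine nitrogen with one hydrogen; then C2, which carries an amino group of its own; then C6, joined to C2 by the carbon-carbon double bond and carrying one hydrogen and a second amino group. N5 and the amino group on C6 are drawn trans across that double bond. The chain linking C4 to C6 runs through C1, N5 and C2. The two bonds named at the start hand the vinyl group from C1 to C6, and C2-C6 drops to a single bond in the same step. The product is again open-chain and net neutral, but drawn with separated charges. C6 now bears the vinyl group, its amino group and one hydrogen, and is a stereocentre as drawn. N5 is drawn with a double bond to C2 and a formal positive charge, and C1 is a methylene end with a formal negative charge.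

The two barriers told here count from the minimum at the reactant end of the path; in this class one molecule passes through the saddle point; all at B3LYP-D3(BJ)/def2-SVP, geometries and harmonic frequencies too, as an ideal gas at 298.15 K and 1 atm. The Gibbs free energy of activation is the electronic barrier plus the changes in zero-point energy and thermal enthalpy, plus the entropy term, which is minus the temperature times the change in entropy. In electronic energy the barrier is 51.6 kcal/mol, in free energy 49.5 kcal/mol: this step's correction comes to -2.1 kcal/mol. In the 36 steps counted for this class the median correction is -2.3 kcal/mol, four in five from -3.8 kcal/mol to -0.8 kcal/mol; this step's correction lies inside that range. Taking 2.3 kcal/mol off the electronic barrier of each of these steps gave the one in free energy to within 1.5 kcal/mol in at least four cases in five: the margin to keep. The rule's answer for this step is 49.3 kcal/mol, the calculated barrier 49.5 kcal/mol; they part by 0.2 kcal/mol: inside the margin.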